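Let us start with what you can read straight off the drawing, `[cH:1]1[cH:3][n:9][n:4][cH:5][n:7]1` and `CC(C)(C)C(=O)[CH:10]=[CH2:8]`. In the six-membered ring, C3 carries a hydrogen and has C1 and N9 as neighbours. C5 also carries a hydrogen, and it sits between the two nitrogens N4 and N7. In the second molecule, C10 bears the carbonyl group with its tert-butyl group, and C8 is the methylene end of the double bond C10-C8. Here is the whole step: `[cH:1]1[cH:3][n:9][n:4][cH:5][n:7]1.CC(C)(C)C(=O)[CH:10]=[CH2:8]>>CC(C)(C)C(=O)[C@@H:10]1[C@@H:3]2[CH:1]=[N:7][C@@H:5]([N:4]=[N:9]2)[CH2:8]1`. The step drawn here, read from left to right, is a Diels-Alder reaction of an azine with an alkene. Two new bonds form, C3-C10 and C5-C8. In the drawn product, C10-C8 drops to a single bond, N9-N4 rises to a double bond, and C1-N7 rises to a double bond.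

What would you expect from these structures alone? The forecaster reasoned that the ketone on C10 would pull electron density from the alkene, and that this polarity would be wrong for a fast reaction with an electron-poor ring. It reasoned that C3 should be the more electron-rich ring carbon and C5 the more electrophilic one. The forecaster mistook C8 for the nucleophilic end of the alkene and C10 for its electrophilic end; in an enone the electrophilic end is the β carbon, here C8. On that mistaken picture, the best match would pair C3 with C10, so C3-C10 should change before C5-C8. The forecaster expected a single stage with one transition state and no intermediate. It also expected that transition state to be central.

Now for the calculation. Unless something else is named, an energy here is an electronic energy at B3LYP-D3(BJ)/def2-SVP in the gas phase, and a barrier is counted from the complex of the two partners. By bond order is meant the Wiberg bond order in the IAO basis.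

Put your eye on the atoms C3, C10, C5 and C8 as the energy nears its crest. 50% into the stretch of the path in which the bonds change, the electronic energy at B3LYP-D3(BJ)/def2-SVP in the gas phase stands at 23.4 kcal/mol above the complex of the two partners; C3-C10 is 2.23 Å long (bond order 0.31), C5-C8 is 2.10 Å long (0.38).

Where does the transition state lie? The transition state comes at 54% of the stretch of the path in which the bonds change. The blind forecast that the transition state would be central holds: the two forming bonds have made 43% of their change in bond order at the transition state, on average: by that measure (under 40% early, over 60% late) it is central; where it lies on the way, in per cent of the stretch, is another measure.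

And how high is the crest? The calculation gives a 23.9 kcal/mol barrier in electronic energy above the complex of the two partners at ωB97M-V/def2-TZVP//B3LYP-D3(BJ)/def2-SVP in the gas phase. Beside that stands a 23.5 kcal/mol barrier in electronic energy above the complex of the two partners at B3LYP-D3(BJ)/def2-SVP in the gas phase. The blind forecast of 26.0 kcal/mol for the barrier in electronic energy above the complex of the two partners at B3LYP-D3(BJ)/def2-SVP in the gas phase came out 2.5 kcal/mol too high.

Do C3-C10 and C5-C8 change together or one after the other? C3-C10 reaches half of its change at 62% of the stretch of the path in which the bonds change, and C5-C8 reaches half of its change at 56% of that stretch. The blind forecast that C3-C10 would change before C5-C8 along the path is one that the numbers lean against: they put C5-C8 ahead, though not by enough on every measure for a firm call. The forecast that the path would run in one stage holds: the path runs in one stage.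

Go on over the crest, and look at C3-C10 and C5-C8 again. 74% into the stretch of the path in which the bonds change, the electronic energy at B3LYP-D3(BJ)/def2-SVP in the gas phase stands at 16.8 kcal/mol above the complex of the two partners; C3-C10 is 2.01 Å long (bond order 0.62), C5-C8 is 1.80 Å long (0.74). The point at 74% of that stretch is not the path's end: its energy stands 22.2 kcal/mol above the minimum at the product end of the path. The step has a -5.4 kcal/mol reaction energy in electronic energy between the minima at the two ends of the path at B3LYP-D3(BJ)/def2-SVP in the gas phase. For steps of this kind the more reliable ωB97M-V/def2-TZVP puts the reaction energy about 6 kcal/mol lower than B3LYP-D3(BJ)/def2-SVP does, which would make it about -11 kcal/mol for this step.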